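In `CC(C)C/[CH:8]=[CH:2]/[CH2:7][N+:1](C)(C)[O-:9]>>CC(C)C[C@H:8]([CH:2]=[CH2:7])[O:9][N:1](C)C`, C8-O9 is the bond to be made and C7-N1 the bond to be broken. As drawn, from left to right, this step is a [2,3]-Meisenheimer rearrangement of an allylic amine oxide.

What is the reactant? It is an amine oxide: N1 carries two methyl groups, C7 and O9, with a formal positive charge on N1 and a formal negative charge on O9. C7 is a methylene group between N1 and C2, and C2 is double-bonded to C8, with the chain drawn trans across that double bond.

What sits at the far alkene carbon? Besides C2, C8 holds one hydrogen and an isobutyl group.

What becomes of the carbon chain? C2-C7 rises to a double bond and C8-C2 drops to a single bond, and C7 ends up as the methylene end of a vinyl group on C8.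

What is the product? O9 links N1 to C8, and neither N1 nor O9 carries a formal charge. C8 has four different partners, namely hydrogen, O9, C2 and the isobutyl group, and it is drawn as a stereocentre with one configuration.

No structure was relaxed in a solvent model: each such model acts on the gas-phase geometries as they are; all barriers rest on electronic energies from B3LYP-D3(BJ)/def2-SVP; each barrier stands above the reactant at its lowest located minimum. This step's barrier stands at 11.9 kcal/mol in the gas phase and at 16.3 kcal/mol in a conductor-like polarizable continuum model of acetonitrile, and the shift is +4.4 kcal/mol. In the class as counted, 91 steps, the median shift of the barrier is +4.3 kcal/mol; eight of ten lie between +2.1 kcal/mol and +5.6 kcal/mol; this step belongs to those counted and lies within that span. For a further step that belongs to this class, its barrier in the gas phase plus 4.3 kcal/mol stands for the one in the conductor-like model of acetonitrile; the margin that goes with the estimate is 2.2 kcal/mol, the farthest that the span runs from its median; the margin is as wide as the shift scatters in the class and says nothing of a model's accuracy; at 2.2 kcal/mol the margin is over half of the median's 4.3 kcal/mol: the rule says which way the barrier shifts rather than how far. For the step at hand, 11.9 kcal/mol plus 4.3 kcal/mol gives 16.2 kcal/mol; the barrier computed in the conductor-like model of acetonitrile is 16.3 kcal/mol, a distance of 0.1 kcal/mol, inside the margin; the barrier in the gas phase, left as it is, lies 4.4 kcal/mol from the value computed in the conductor-like model of acetonitrile. This step's gas-phase barrier is better taken from ωB97M-V/def2-TZVP, which on the same geometries gives 21.0 kcal/mol.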